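The bonds to make and break in `CC(=O)[C@@H:6]([CH2:1]C(C)C)[O:8][CH:7]=[O:9]>>CC(=O)/[CH:6]=[CH:1]\C(C)C.[O:8]=[CH:7][OH:9]` are these: H1-O9 forms, while H1-C1 and C6-O8 break. As drawn, from left to right, this step is an ester pyrolysis (syn elimination of an acid from a carboxylic or carbonic ester).

Reading the drawing as a synthetic chemist, I see a formate ester on C6, the carbon that also carries the ketone. Its neighbour C1 holds H1, and the carbonyl oxygen of the formate, O9, is the atom that has to pick up that hydrogen. C1-C6 rises to a double bond, which gives the enone. In the leaving group, O8-C7 rises to a double bond and C7-O9 drops to a single bond, which leaves formic acid. At the saddle point the reacting atoms form a ring of six atoms.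

That saddle point and the minima on both sides were optimised at B3LYP-D3(BJ)/def2-SVP, and each other level here is a single point on those same structures. For someone planning around a number, two things are open. How high is this barrier? How far does the figure differ from one level to the next?

Unless the sentence names something else, read every energy as electronic energy at B3LYP-D3(BJ)/def2-SVP in the gas phase and every barrier as measured from the reactant at its lowest located minimum.

Start with the differences, and with the level closest in name to the geometry's own: from B3LYP-D3(BJ)/def2-SVP to B3LYP/6-31G(d)//B3LYP-D3(BJ)/def2-SVP the barrier, counted from the reactant at its lowest located minimum, rises by 3.0 kcal/mol; both barriers are in electronic energy in the gas phase. The dispersion term has an entry of its own: at B3LYP-D3(BJ)/def2-SVP, in electronic energy, the D3(BJ) dispersion term lowers the barrier, counted from the reactant at its lowest located minimum, by 1.1 kcal/mol. Next comes a change of both functional and basis set: from B3LYP-D3(BJ)/def2-SVP to M06-2X/6-311+G(d,p)//B3LYP-D3(BJ)/def2-SVP the barrier, counted from the reactant at its lowest located minimum, rises by 8.4 kcal/mol; both barriers are in electronic energy in the gas phase. For the last level in the set, from B3LYP-D3(BJ)/def2-SVP to ωB97M-V/def2-TZVP//B3LYP-D3(BJ)/def2-SVP the barrier, counted from the reactant at its lowest located minimum, rises by 6.2 kcal/mol; both barriers are in electronic energy in the gas phase.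

As for the height of the barrier itself, with the saddle point and the minima on both sides kept as optimised at B3LYP-D3(BJ)/def2-SVP, the barrier in electronic energy above the reactant at its lowest located minimum in the gas phase comes to 48.4 kcal/mol at B3LYP-D3(BJ)/def2-SVP, 51.4 kcal/mol at B3LYP/6-31G(d), 49.5 kcal/mol at B3LYP/def2-SVP, 56.8 kcal/mol at M06-2X/6-311+G(d,p) and 54.6 kcal/mol at ωB97M-V/def2-TZVP.

The other end of the step is the enone and formic acid, each relaxed on its own, set against the ester. The calculation has a 17.8 kcal/mol reaction energy between the separate, relaxed molecules of the two sides, in electronic energy at B3LYP-D3(BJ)/def2-SVP in the gas phase. At the next two levels, in the same order as before, the step carries a 15.4 kcal/mol reaction energy between the separate, relaxed molecules of the two sides, in electronic energy at B3LYP/6-31G(d)//B3LYP-D3(BJ)/def2-SVP in the gas phase and a 12.9 kcal/mol reaction energy between the separate, relaxed molecules of the two sides, in electronic energy at B3LYP/def2-SVP//B3LYP-D3(BJ)/def2-SVP in the gas phase. The remaining two levels put it at a 16.9 kcal/mol reaction energy between the separate, relaxed molecules of the two sides, in electronic energy at M06-2X/6-311+G(d,p)//B3LYP-D3(BJ)/def2-SVP in the gas phase and a 16.4 kcal/mol reaction energy between the separate, relaxed molecules of the two sides, in electronic energy at ωB97M-V/def2-TZVP//B3LYP-D3(BJ)/def2-SVP in the gas phase.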